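`c1cc(/[N:8]=[CH:6]/[C:4]2=[C:3]([CH3:2])CCCC2)co1>>c1cc([NH:8]/[CH:6]=[C:4]2/CCCC[C:3]2=[CH2:2])co1`

`C1CC[C:4](/[CH:6]=[N:8]/C2CC2)=[C:3]([CH3:2])C1>>C1CC/[C:4](=[CH:6]/[NH:8]C2CC2)[C:3](=[CH2:2])C1`

One class holds both reactions shown: taken from left to right as drawn, either one is a [1,5] sigmatropic shift of hydrogen from a methyl group, cis to the imine carbon and facing the lone pair of nitrogen, to the nitrogen of a 1-azadiene, giving a dienamine.

Both reactions rest on one skeleton, a six-membered carbocycle whose two adjacent alkene carbons bear a methyl group and the imine unit. On the left-hand side of the 3-furyl member and of the cyclopropyl member stands the imine: N8 is double-bonded to C6, C6 is singly bonded to the ring atom C4, C4 is double-bonded to the ring atom C3, and C3 bears the methyl carbon C2, which holds H2. On the right-hand side of each stands the dienamine, with a terminal methylene at C2. In both reactions the H2-N8 bond forms and the H2-C2 bond breaks. C2-C3 rises to a double bond, and C4-C6 rises to a double bond. C3-C4 drops to a single bond, and C6-N8 drops to a single bond. The one group that differs is the substituent on N8: a 3-furyl ring in the 3-furyl member, a cyclopropyl ring in the cyclopropyl member. On each side this group sits directly on N8, an atom whose bonds change, and a ring carbon of the group is the atom bonded to it.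

Neither the kind of energy nor the medium changes: each number is an electronic reaction energy in the gas phase; for both members the reaction energy is taken between the reactant and the product, each at its lowest located minimum, right-hand side less left-hand side; which member has the lower, that is the more negative, reaction energy is said only for differences above 1.0 kcal/mol; the four numbers rest on the structures optimised at B3LYP-D3(BJ)/def2-SVP.

The 3-furyl member has a reaction energy of 3.6 kcal/mol at M06-2X/def2-TZVP, the cyclopropyl member one of 6.8 kcal/mol: the 3-furyl member is lower in reaction energy by 3.2 kcal/mol.

For the reaction energy at ωB97M-V/def2-TZVP the calculation returns 4.0 kcal/mol for the 3-furyl member and 7.0 kcal/mol for the cyclopropyl member: a difference of 3.0 kcal/mol, and the 3-furyl member lies lower.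

Subtracting the 3-furyl member's reaction energy from the cyclopropyl member's gives the energy of a formal exchange: the cyclopropyl member's reaction forwards, the 3-furyl member's backwards.

On going from M06-2X/def2-TZVP to ωB97M-V/def2-TZVP the reaction energy of the 3-furyl member shifts by +0.4 kcal/mol, the one of the cyclopropyl member by +0.2 kcal/mol; with its sign, the difference is +3.2 kcal/mol before and +3.0 kcal/mol after the change, 0.2 kcal/mol apart.

The count for this class covers 163 pairs built from 135 reactions: a reaction energy shifts by 1.0 kcal/mol in the median, a difference by 0.3 kcal/mol (sizes only); eight in ten differences change by 0.6 kcal/mol at most; ranking is possible at M06-2X/def2-TZVP for 125 pairs: at ωB97M-V/def2-TZVP the ranking comes out the same in 117, opposite in none, too close to call in 8; this pair was itself counted for the class.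

On a further pair from this class, take the difference at ωB97M-V/def2-TZVP to be its value at M06-2X/def2-TZVP: within 0.6 kcal/mol of that value eight times out of ten; the ranking is kept in 117 of 125 ranked pairs; one reaction energy alone shifts by 1.0 kcal/mol in the median, at least double the 0.3 kcal/mol of a difference; agreement between the two settings is counted; the accuracy of either level is a separate matter.

This pair's own difference changes by 0.2 kcal/mol between the two settings, within the rule's 0.6 kcal/mol; the ranking is the same both times: the 3-furyl member lies lower at M06-2X/def2-TZVP and at ωB97M-V/def2-TZVP.

How often such an estimate holds was counted on some computed cases of the class; for further cases it may hold less often.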